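Groups at the reacting atoms, straight off the drawing: `C/[N+:8]([CH2-:1])=[CH:9]/[C:7](C)=O.CN(C)[CH:6]=[CH2:4]>>CN(C)[C@H:6]1[CH2:1][N:8](C)[C@H:9]([C:7](C)=O)[CH2:4]1`. The step drawn here, read from left to right, is a 1,3-dipolar cycloaddition of an azomethine ylide to an alkene. In the ylide, C1 is a bare methylene end with the formal negative charge. It hangs on N8, which has the formal positive charge and a methyl group. N8 is double-bonded to C9, and C9 has one hydrogen and an acetyl group, attached through its carbonyl carbon C7. In the alkene, C6 has one hydrogen and a dimethylamino group, and C4 is the unsubstituted methylene end. Two bonds form: C1-C6 joins the methylene end of the ylide to the amino-bearing alkene carbon, and C9-C4 joins the acetyl-bearing carbon to the alkene's methylene end. C4-C6 and N8-C9 drop to single bonds. The calculated transition state is endo, with the acetyl carbonyl group s-cis to the N8-C9 double bond. New in the product is a five-membered ring of C1, N8, C9, C4 and C6, with no formal charges left: C9 and C6 are now stereocentres bearing the acetyl and dimethylamino groups, and N8 is a neutral amine nitrogen. The two barriers told here count from the separated molecules; in this class two molecules meet at the saddle point; all at B3LYP-D3(BJ)/def2-SVP, geometries and harmonic frequencies too, as ideal gases at 298.15 K and 1 atm each. To the electronic barrier are added the changes in zero-point energy and thermal enthalpy and the entropy term, which is minus the temperature times the change in entropy. This step shows 9.3 kcal/mol as electronic barrier and 22.4 kcal/mol in free energy, hence a correction of +13.1 kcal/mol. At the saddle point the two partners travel and tumble as one body; the free motion that is lost shows in the entropy term, +12.6 kcal/mol by itself. 170 of this class's steps give a median correction of +14.3 kcal/mol; their middle four fifths span +13.3 kcal/mol to +15.2 kcal/mol; the step told here lies under that range. An estimate for a further step of the class: its electronic barrier and 14.3 kcal/mol on top, give or take 1.0 kcal/mol; at least four counted steps in five bear that out. The rule's answer for this step is 23.6 kcal/mol, the calculated barrier 22.4 kcal/mol; they part by 1.2 kcal/mol: outside the margin.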